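Which bonds have to be made and broken between the labelled atoms of `COC[C:9](=[O:10])[CH:4]=[C:5]=[O:1].FC(F)(F)[CH:3]=[O:8]>>COC[C:9]1=[CH:4][C:5](=[O:1])[O:8][C@H:3](C(F)(F)F)[O:10]1`?

The step drawn here, read from left to right, is a [4+2] cycloaddition of an alpha-oxoketene with a carbonyl compound to a 1,3-dioxin-4-one.

Two bonds form, O10-C3 and C5-O8, and each joins one molecule to the other. As drawn, no bond breaks outright: the other changes are changes of bond order between atoms already linked.

What are the two molecules? The alpha-oxoketene `COC[C:9](=[O:10])[CH:4]=[C:5]=[O:1]` has a chain running from O10 through C9 and C4 to C5. O10 is doubly bonded to C9, C4 is doubly bonded to C5, and C5 is doubly bonded to its terminal oxygen O1. The carbonyl compound `[O:8]=[CH:3]C(F)(F)F` is trifluoroacetaldehyde, with C3 doubly bonded to O8.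

What sits at the reacting atoms? C9 bears a methoxymethyl group, attached through its methylene carbon. C4 bears one hydrogen, and C5 bears none. C3 bears one hydrogen and the trifluoromethyl group. O10 and O8 are carbonyl oxygens with no other substituent. Neither the methoxymethyl group nor the trifluoromethyl group has a bond that changes.

What happens to the bonds already present? O10-C9 drops to a single bond. C9-C4 rises to a double bond. C4-C5 drops to a single bond. C3-O8 drops to a single bond.

What is new in the product `COC[C:9]1=[CH:4][C:5](=[O:1])[O:8][C@H:3](C(F)(F)F)[O:10]1`? The two new bonds close a six-membered ring of O10, C9, C4, C5, O8 and C3. C3 now bears two ring oxygens, its hydrogen and the trifluoromethyl group, and is a stereocentre as drawn. C5 now bears O8 in the ring and keeps O1 as a carbonyl oxygen.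

Both barriers are electronic energies in the gas phase, counted from the complex of the two partners, on geometries from B3LYP-D3(BJ)/def2-SVP. From the separated molecules this step's barrier at M06-2X/def2-TZVP reads 3.4 kcal/mol; they first bind to a complex 7.1 kcal/mol below them, and from that complex the barriers here are counted.

The barrier of this step: 10.5 kcal/mol at M06-2X/def2-TZVP; 8.9 kcal/mol at ωB97M-V/def2-TZVP; the move, -1.6 kcal/mol. In its class, 248 steps computed alike, the same change comes to -1.1 kcal/mol in the median and to between -1.5 kcal/mol and -0.7 kcal/mol in eight of ten: this step lies under the lower end of that span. Add the class's median to a barrier at M06-2X/def2-TZVP: in eight of ten or more of these steps the sum lay within 0.4 kcal/mol of the barrier at ωB97M-V/def2-TZVP; on a next step of the class allow for as much. On this step itself 10.5 kcal/mol with the median added gives 9.4 kcal/mol, 0.5 kcal/mol from the 8.9 kcal/mol at ωB97M-V/def2-TZVP: outside that allowance; without the median added the miss is 1.6 kcal/mol; this step is one of the 248 steps counted.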